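`[H]/N=[CH:8]\[N:4]=[C:1](N)[NH2:3]`

Bonds to make and break: N3-C8 has to form, C8-N4 and C1-N3 have to break, in `[H]/N=[CH:8]\[N:4]=[C:1](N)[NH2:3]>>N[C:1]#[N:4].[H]/N=[CH:8]\[NH2:3]`. The class of this step gathers steps that start from one molecule, drawn from a public data set and recomputed alike, in each of which, as here, a carbon-nitrogen bond forms, two carbon-nitrogen bonds break and a carbon-nitrogen double bond becomes a triple bond. For the class it counts which bonds change and which of them share an atom, nothing else in the molecule; no member has more than 9 non-hydrogen atoms. The reactant is one open-chain molecule, a guanidine unit carrying an iminomethyl group on N4. C1 is the guanidine carbon: it holds N4 by a double bond, N3 by a single bond, and a third nitrogen, which is an amino group. N3 is an amino nitrogen with two hydrogens. N4 has no hydrogen and links C1 to C8. C8 carries one hydrogen and a double bond to an imine nitrogen with a hydrogen of its own. N3 and C8 have no bond between them in the reactant; they stand three bonds apart along the chain N3, C1, N4, C8. At the saddle point the reacting atoms C1, N3, C8 and N4 form a ring of four atoms. Two molecules come out. One is cyanamide, where C1 bears its amino group and a triple bond to N4, and N4 bears nothing else. The other is formamidine, where C8 bears N3 as a new amino group beside the imine. Gas phase, electronic energies, barriers from the minimum at the reactant end of the path; the geometries come from B3LYP-D3(BJ)/def2-SVP. From M06-2X/def2-TZVP to ωB97M-V/def2-TZVP this step's barrier goes from 78.4 kcal/mol to 78.0 kcal/mol: by -0.4 kcal/mol. Its class, 36 steps computed alike, has a median of -1.3 kcal/mol for that change, with eight of ten from -2.0 kcal/mol to -0.4 kcal/mol: this step lies at the upper edge of that span. For a next step of this class computed alike, add the class's median to its barrier at M06-2X/def2-TZVP and allow 0.9 kcal/mol either way for the barrier at ωB97M-V/def2-TZVP: the sum lay that near in eight of ten or more of the steps counted. With nothing added this step's barrier at M06-2X/def2-TZVP lies 0.4 kcal/mol from the one at ωB97M-V/def2-TZVP; the class's median brings it to 77.1 kcal/mol, which is 0.9 kcal/mol off: within the allowance; here the barrier at M06-2X/def2-TZVP taken as it is lies nearer than the sum. The 36 steps counted include this step.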